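`CC(=O)[N-:2]/[N+:6](C)=[N:1]/C1CC1.C[CH:7]=[CH2:5]`

Which bonds have to be made and which broken: N1-C5, N2-C7, anything else? Read them off the reaction as drawn: `CC(=O)[N-:2]/[N+:6](C)=[N:1]/C1CC1.C[CH:7]=[CH2:5]>>CC(=O)[N:2]1[N:6](C)[N:1](C2CC2)[CH2:5][C@@H:7]1C`. As drawn, from left to right, this step is a 1,3-dipolar cycloaddition of an azimine to an alkene.

Take the two partners in turn. The azimine is a chain of three nitrogens. At one end stands N2, which carries the negative formal charge and an acetyl group. In the middle stands N6, which carries the positive formal charge and a methyl group. At the other end stands N1, joined to N6 by a double bond and bearing a cyclopropyl group. And the alkene? It is propene: C5 is the methylene end, with two hydrogens, and C7 holds one hydrogen and a methyl group.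

Now count the changes, and you find four. N1-C5 is a new bond, and N2-C7 is a new bond. N1-N6 drops to a single bond, and C5-C7 drops to a single bond. Does any link between two atoms break outright? No: those two pairs of atoms stay bonded. The acetyl, methyl and cyclopropyl groups keep their places on their atoms.

What is new in the product? A five-membered ring made of N2, N6, N1, C5 and C7, with no formal charge on N2 or N6, and with C7 a stereocentre as drawn. The saddle point of this step has the exo shape.

Barriers from the separated molecules, in electronic energy, in the gas phase, on geometries optimised at B3LYP-D3(BJ)/def2-SVP. From B3LYP-D3(BJ)/def2-SVP to ωB97M-V/def2-TZVP this step's barrier goes from 6.7 kcal/mol to 12.9 kcal/mol: by +6.2 kcal/mol. The class's own record, 154 steps computed alike: a median move of +7.6 kcal/mol, eight of ten from +5.4 kcal/mol to +9.5 kcal/mol: this step lies inside that span. The barrier at B3LYP-D3(BJ)/def2-SVP with the class's median added came within 2.2 kcal/mol of the barrier at ωB97M-V/def2-TZVP in eight of ten or more of these steps: allow for as much on a next step of the class. For this step too the sum came within the allowance: 14.3 kcal/mol, 1.4 kcal/mol from its barrier at ωB97M-V/def2-TZVP.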